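How high is the barrier of this step, and which bonds change on the way over it?

Start with the groups that sit on the reacting atoms in the step as drawn: `CC[C:8]#[N+:5][O-:9].COC(=O)[C:4](SC)=[CH2:2]>>CC[C:8]1=[N:5][O:9][C@@:4](SC)(C(=O)OC)[CH2:2]1`.

The step drawn here, read from left to right, is a 1,3-dipolar cycloaddition of a nitrile oxide to an alkene.

Take the nitrile oxide first, `CC[C:8]#[N+:5][O-:9]`. Its three reacting atoms lie in a chain, C8, N5 and O9. C8 carries an ethyl group and a triple bond to N5. N5 bears a formal positive charge and a single bond to O9, and O9 bears a formal negative charge and nothing else.

Now the alkene, `COC(=O)[C:4](SC)=[CH2:2]`. Its two reacting atoms differ. C2 is a methylene end with two hydrogens. C4 carries two groups: a methyl ester group, joined through its carbonyl carbon, and a methylthio group, joined through sulfur.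

Now match the ends. The carbon with the ethyl group meets the methylene end, so C8-C2 forms. The oxygen meets the carbon with the two groups, so O9-C4 forms. These are the two bonds that form, and they form in the same step. C8-N5 drops to a double bond, and C2-C4 drops to a single bond. At the saddle point the reacting atoms form a ring of five atoms.

The product, `CC[C:8]1=[N:5][O:9][C@@:4](SC)(C(=O)OC)[CH2:2]1`, holds a new ring of five atoms, closed by those two new bonds. The formal charges on N5 and O9 are gone. C8 now bears the ethyl group, C2 and a double bond to N5, and C4 now bears O9, C2, the methyl ester group and the methylthio group.

Barriers from the complex of the two partners, in electronic energy, in the gas phase, on geometries optimised at B3LYP-D3(BJ)/def2-SVP. Counted from the separated molecules this step's barrier at B3LYP-D3(BJ)/def2-SVP is 1.9 kcal/mol: the two first bind to a complex 8.4 kcal/mol below them, and it is from that complex that the climb to the saddle point starts; so the barriers here count from it. Keep basis-set superposition in mind: with a double-zeta basis, partners that sit close use each other's basis functions, so the complex and the saddle point both come out a few kcal/mol too low relative to the separated molecules. The barrier of this step: 10.3 kcal/mol at B3LYP-D3(BJ)/def2-SVP; 14.2 kcal/mol at ωB97M-V/def2-TZVP; the move, +3.9 kcal/mol. Among the 1,474 steps of its class computed alike the median move is +2.7 kcal/mol; between +1.7 kcal/mol and +3.5 kcal/mol lie eight of ten: this step lies over the upper end of that span. The barrier at B3LYP-D3(BJ)/def2-SVP with the class's median added came within 1.0 kcal/mol of the barrier at ωB97M-V/def2-TZVP in eight of ten or more of these steps: allow for as much on a next step of the class. For this step the sum did not come within the allowance: 13.0 kcal/mol, 1.2 kcal/mol from its barrier at ωB97M-V/def2-TZVP; without the median added the miss is 3.9 kcal/mol; this step is itself among the 1,474 steps counted.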